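The forecaster could see the structures, the bonds that change, the level, the medium and what was asked. It could see no number of the calculation. Drawn out, the step is `C[N:9](C)C.CC[C@@H](C)[CH2:5][Br:1]>>CC[C@@H](C)[CH2:5][N+:9](C)(C)C.[Br-:1]`. The step drawn here, read from left to right, is a Menshutkin reaction (an amine with an alkyl halide). Partner A is `C[N:9](C)C`, which bears N9, and partner B is `CC[C@@H](C)[CH2:5][Br:1]`, which bears Br1 and C5.

Some things can be read straight off these drawings. Partner A has three methyl groups on N9. In partner B, Br1 is bonded to the methylene carbon C5, and the neighbour of C5 carries a methyl group and an ethyl group. That neighbour is the stereocentre of partner B, and none of its bonds is among those that change. One bond forms, N9-C5, and one breaks, C5-Br1. On the product side N9 has four carbon neighbours and a formal positive charge, and Br1 stands alone as a bromide anion.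

The forecaster pictured N9 attacking C5 from the side opposite Br1. It expected C5 to pass through a trigonal arrangement with one bond partly made and the other partly broken. The forecaster judged partner A a reasonably good neutral nucleophile. It reasoned that the branched carbon next to C5 would stand in the way of the approach. It expected the three methyl groups of partner A to meet that branch. It expected the branch to raise the barrier somewhat. The forecaster expected a central transition state. It reasoned that a neutral attacker displacing a halide would reach a saddle point with both bonds in mid-change. The carbon-bromine bond should be stretched there beyond its normal length. The forming nitrogen-carbon bond should be fairly short there and still longer than a normal single bond. It guessed a definite barrier above the complex of the two partners with a definite length for each of the two bonds.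

The calculation starts from the same structures. The path has a single stage, and its saddle point carries a single imaginary frequency of 369i cm-1. N9-C5 makes up 55% of the stretching of the two forming and breaking bonds in the imaginary mode, and C5-Br1 makes up 45% of the stretching of the two forming and breaking bonds in the imaginary mode. The geometry around the central carbon shows an angle N9-C5-Br1 of 155° at the transition state.

The bond to bromine comes into view at two points of the path, with C5-Br1 at 2.01 Å at the reactant end of the path and C5-Br1 at 2.48 Å at the transition state. The forecast of 2.48 Å for C5-Br1 was exactly right, which counts as a hit. On the nitrogen side the optimised structures hold N9-C5 at 1.52 Å at the product end of the path and N9-C5 at 2.34 Å at the transition state. The forecast of 2.10 Å for N9-C5 was 0.24 Å too short.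

Lengths alone leave open how far each bond has come. By bond order is meant the Wiberg bond order in the IAO basis, by charge the IAO charge, at B3LYP-D3(BJ)/ma-def2-SVP (with p functions on hydrogen). The saddle point has an N9-C5 bond order of 0.26 at the transition state and a C5-Br1 bond order of 0.50. N9-C5 has made 28% of its change in bond order, and C5-Br1 has made 48% of its change in bond order. On average the two forming and breaking bonds stand at 38% of their change in bond order, and the calculation adds a synchronicity of 0.75 at the transition state. As for the position of the saddle point on the path, the blind forecast that the transition state would be central does not hold: the transition state is early.

The three reacting atoms can also be followed by their charges. The path starts from Br1 with a charge of -0.17 e at the reactant end of the path and reaches Br1 with a charge of -0.60 e at the transition state. At the attacking atom the same two points carry N9 with a charge of -0.25 e at the reactant end of the path and then N9 with a charge of -0.15 e at the transition state. The carbon between them appears as C5 with a charge of -0.23 e at the reactant end of the path and then C5 with a charge of -0.09 e at the transition state.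

Now the energies. The level is ωB97M-V/def2-TZVP//B3LYP-D3(BJ)/ma-def2-SVP (with p functions on hydrogen) in a conductor-like polarizable continuum model of acetonitrile and the energies are given in electronic energy, unless something else is named; a barrier is counted from the complex of the two partners; the geometries were optimised in that medium too. On the frontier orbitals of the two partners, the gap from the HOMO of partner A to the LUMO of partner B at B3LYP-D3(BJ)/ma-def2-SVP (with p functions on hydrogen), 5.5 eV, is smaller than the gap from the HOMO of partner B to the LUMO of partner A at B3LYP-D3(BJ)/ma-def2-SVP (with p functions on hydrogen), 7.9 eV. Turning to what it costs to bring each partner into its shape at the saddle point, the electronic distortion energy of partner A at B3LYP-D3(BJ)/ma-def2-SVP (with p functions on hydrogen) in a conductor-like polarizable continuum model of acetonitrile, 0.2 kcal/mol, is smaller than that of partner B, 16.7 kcal/mol. Against that cost stands an electronic interaction energy of -10.6 kcal/mol between the two distorted partners at the transition state at B3LYP-D3(BJ)/ma-def2-SVP (with p functions on hydrogen) in a conductor-like polarizable continuum model of acetonitrile. For the step as a whole the calculation has a -26.3 kcal/mol reaction energy in electronic energy between the minima at the two ends of the path at ωB97M-V/def2-TZVP//B3LYP-D3(BJ)/ma-def2-SVP (with p functions on hydrogen) in a conductor-like polarizable continuum model of acetonitrile. The climb to the saddle point comes out as a barrier of 14.5 kcal/mol in electronic energy above the complex of the two partners at ωB97M-V/def2-TZVP//B3LYP-D3(BJ)/ma-def2-SVP (with p functions on hydrogen) in a conductor-like polarizable continuum model of acetonitrile. The blind forecast of 24.5 kcal/mol for the barrier in electronic energy above the complex of the two partners at ωB97M-V/def2-TZVP//B3LYP-D3(BJ)/ma-def2-SVP (with p functions on hydrogen) in a conductor-like polarizable continuum model of acetonitrile was 10.0 kcal/mol too high.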